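Two bonds have to be made in `CCC=[C:3]=[O:5].O=[C:9]=[CH:6]F>>CC/C=[C:3]1\[O:5][C:9](=O)[C@@H:6]1F`, C6-C3 and C9-O5, and no bond has to be broken outright. What gives way instead? C6-C9 drops to a single bond, and C3-O5 drops to a single bond.

Take the partners one at a time. On the left you have `CCC=[C:3]=[O:5]`, a ketene with an ethyl group on its end carbon. C3 is the central carbon, double-bonded on one side to O5 and on the other to the carbon that bears the ethyl group. Beside it stands `O=[C:9]=[CH:6]F`, a second ketene. C9 is its central carbon, with a double bond to its own oxygen, and C6 is the end carbon, bearing one hydrogen and the fluorine.

So each partner brings a central carbon with two double bonds. Which of them are used? From the ethyl ketene, C3-O5; from the fluoro ketene, C6-C9. The other double bond of each partner stays double as drawn.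

What do you get? Walk round the atoms: C3 to O5, O5 to C9, C9 to C6, then C6 back to C3. That path closes on itself, so a four-membered ring forms, with three carbons and one oxygen. This is `CC/C=[C:3]1\[O:5][C:9](=O)[C@@H:6]1F`, a lactone. Look at its ring atoms in turn. O5 stands between C3 and C9. C9 is the carbonyl carbon of the lactone, with its own oxygen outside the ring. C3 carries the exocyclic double bond to the carbon with the ethyl group. C6 carries the hydrogen and the fluorine, and it is a stereocentre as drawn. Does any atom end up with a formal charge? No: both partners and the product are neutral as drawn. All of this belongs to a single step.

No structure was relaxed in a solvent: each number there rests on single points at the gas-phase geometries and is set against the gas phase; energies are electronic, at B3LYP-D3(BJ)/def2-SVP, the barrier counted from the complex of the two partners; 0.5 kcal/mol or less counts as about the same. For this step the calculation gives a barrier of 16.9 kcal/mol in the gas phase. Acetonitrile lowers the barrier by 2.9 kcal/mol in the conductor-like model and lowers it by 3.2 kcal/mol in SMD. Toluene lowers the barrier by 1.6 kcal/mol in the conductor-like model and lowers it by 1.6 kcal/mol in SMD. In the conductor-like model the barrier comes out 1.3 kcal/mol lower in acetonitrile than in toluene. The charges are IAO charges. The labelled atoms are C3 and O5, the central carbon and the oxygen of the ethyl ketene, and C9 and C6, the central carbon and the fluorine-bearing carbon of the fluoro ketene; at them C6-C3 and C9-O5 form, and C6-C9 and C3-O5 each drop to a single bond. At the transition state the labelled atoms bear 0.12 e more charge, signs aside, than at the reactant end of the path. Take 100 steps computed alike whose labelled atoms bear over 0.10 e more charge, signs aside, at the transition state: acetonitrile in the conductor-like model lowers the barrier in 64 of them, leaves it about the same in 20 and raises it in 16; this step is among the 64 with the lower barrier; in SMD acetonitrile lowers this step's barrier.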